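Two bonds have to be made in `CC(C)O[C:5](=[O:1])[CH:10]=[C:7]=[O:2].C[C:6](CC(F)F)=[O:8]>>CC(C)O[C:5]1=[CH:10][C:7](=[O:2])[O:8][C@:6](C)(CC(F)F)[O:1]1`: O1-C6 and C7-O8. No bond is drawn as breaking outright, and every other change is a change of bond order. The ketene `CC(C)O[C:5](=[O:1])[CH:10]=[C:7]=[O:2]` carries the cumulated unit of C10, C7 and O2. C10 also bears a hydrogen and the ester carbon C5, whose carbonyl oxygen is O1 and whose remaining substituent is the isopropoxy group. The ketone `C[C:6](=[O:8])CC(F)F` has its carbonyl carbon C6 double-bonded to O8, and C6 also bears a methyl group and a difluoroethyl group with both fluorines on the terminal carbon. Read along the atoms, the ketene offers the chain O1, C5, C10, C7 and the ketone offers the pair C6, O8. The pair closes the chain at both ends: O1 bonds to C6, and C7 bonds to O8. The product `CC(C)O[C:5]1=[CH:10][C:7](=[O:2])[O:8][C@:6](C)(CC(F)F)[O:1]1` holds a six-membered ring, in the order O1, C5, C10, C7, O8, C6. O1-C5, C10-C7 and C6-O8 each drop to a single bond, and C5-C10 rises to a double bond. C5 keeps its three neighbours, O1, C10 and the isopropoxy oxygen, but its double bond now runs to C10. C7 starts with two neighbours, C10 and O2, and ends with three, and its link to O2 is drawn double on both sides. C6 starts with three neighbours and ends with four: the methyl carbon, the methylene carbon, O1 and O8. It is drawn as a stereocentre of one configuration. C10 keeps its hydrogen, and no bond inside the isopropoxy, methyl or difluoroethyl groups changes.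

Energies are electronic, at B3LYP-D3(BJ)/def2-SVP; the barrier is counted from the complex of the two partners; each number in a solvent rests on single points at the gas-phase geometries and is set against the gas phase; 0.5 kcal/mol or less counts as about the same. For this step the calculation finds a barrier of 8.3 kcal/mol in the gas phase. In acetonitrile the conductor-like model raises the barrier by 1.1 kcal/mol and SMD raises it by 0.3 kcal/mol: the second counts as about the same as in the gas phase. In toluene the conductor-like model raises the barrier by 0.6 kcal/mol and SMD raises it by 0.1 kcal/mol: the second counts as about the same as in the gas phase. In the conductor-like model the barrier comes out about the same in acetonitrile and in toluene: 0.5 kcal/mol apart. By charge is meant the IAO charge. The labelled atoms are, as drawn, the ester carbon C5 with its oxygen O1, the ketene carbons C10 and C7 with the oxygen O2 on C7, and the ketone carbon C6 with its oxygen O8; at them O1-C6 and C7-O8 form, O1-C5, C10-C7 and C6-O8 drop to single bonds, and C5-C10 rises to a double bond. The labelled atoms bear about as much charge, whatever its sign, at the transition state as at the reactant end of the path. Take 100 steps computed alike whose labelled atoms bear about as much charge, signs aside, at the transition state: acetonitrile in the conductor-like model lowers the barrier in 46 of them, leaves it about the same in 36 and raises it in 18; this step is among the 18 with the higher barrier; in SMD acetonitrile leaves this step's barrier about the same.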